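`CC(=O)O/[CH:2]=[CH:4]/[CH:3]=[CH2:6].COC(=O)[CH:8]=[CH2:7]`

One position varies here: the group on C8. Four groups are tried there: methoxycarbonyl in `C=CC(=O)OC`, cyano in `C=CC#N`, formyl in `C=CC=O` and nitro in `C=C[N+](=O)[O-]`. The other reactant stays the same in all four, and it is the diene `C=C/C=C/OC(C)=O`.

I start with what the four share, and I write one case out in full: `CC(=O)O/[CH:2]=[CH:4]/[CH:3]=[CH2:6].COC(=O)[CH:8]=[CH2:7]>>COC(=O)[C@H:8]1[C@@H:2](OC(C)=O)[CH:4]=[CH:3][CH2:6][CH2:7]1`. I read the labels. C2 carries the acetoxy group and opens the diene chain. The chain runs on through C4 and C3 to the methylene end C6. In the partner, C7 is the methylene end and C8 carries the group.

Two bonds form. C6-C7 is a new bond. C2-C8 is the other new bond. Nothing breaks outright. C3-C4 rises to a double bond. C6-C3 drops to a single bond, and so do C4-C2 and C7-C8. The reacting atoms form a ring of six atoms at the transition state, in every member. I commit to that frame and move on.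

Now, what differs? Only the group on C8. It sits one bond away from a reacting atom and stays outside the new ring. In the product it ends up on the ring carbon next to the one with the acetoxy group.

I sort the groups as drawn. Three of them join C8 through carbon. In the methoxycarbonyl and formyl groups that carbon is double-bonded to oxygen. In the cyano group it is triple-bonded to nitrogen. The nitro group stands alone: it joins C8 through nitrogen, and that nitrogen carries a formal positive charge, with a formal negative charge on one oxygen.

That gives me my questions. How high is each barrier? And what else changes from member to member along with it? I take them one at a time.

Energies come in here, so I fix my terms. Unless something else is named, an energy here is an electronic energy at ωB97M-V/def2-TZVP on geometries from B3LYP-D3(BJ)/def2-SVP in the gas phase, and a barrier is counted from the separated molecules. Computed for the four, in rising order of the barrier in electronic energy above the separated molecules at ωB97M-V/def2-TZVP//B3LYP-D3(BJ)/def2-SVP in the gas phase: the nitro member, 10.4 kcal/mol; the methoxycarbonyl member, 13.4 kcal/mol; the formyl member, 14.6 kcal/mol; the cyano member, 16.0 kcal/mol. Across the four, the calculation finds a range of 5.6 kcal/mol between the lowest and the highest value of the barrier in electronic energy above the separated molecules at ωB97M-V/def2-TZVP//B3LYP-D3(BJ)/def2-SVP in the gas phase in the series.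

Next I look inside the transition states. Bond orders and charges are what I need, and I pin down what they mean: bond orders are Wiberg bond orders in the IAO basis and charges are IAO charges, at B3LYP-D3(BJ)/def2-SVP. Where on the path does the saddle point lie? The transition state is early in all four members.

Which of the two new bonds has come further? I take the methoxycarbonyl member to begin with: at the transition state of the methoxycarbonyl member, C6-C7 is further along than C2-C8. In numbers, C6-C7 has made 45% of its change in bond order at the transition state of the methoxycarbonyl member, and C2-C8 has made 23% of its change in bond order. I go on to the cyano member, where C6-C7 has made 46% of its change in bond order at the transition state of the cyano member, and C2-C8 has made 23% of its change in bond order. In the formyl member, C6-C7 has made 45% of its change in bond order at the transition state of the formyl member, and C2-C8 has made 18% of its change in bond order. I close this round with the nitro member, where C6-C7 has made 43% of its change in bond order at the transition state of the nitro member, and C2-C8 has made 19% of its change in bond order.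

Now I go to the atom that carries the group. What charge does C8 hold in each member? In rising order of the charge on C8 at the transition state: the cyano member, -0.22 e, and the methoxycarbonyl member, -0.22 e, and the formyl member, -0.21 e, about the same; the nitro member, -0.14 e. Its partner in the new bond is C2, so I read that atom too. The calculation has C2 with a charge of 0.07 e at the transition state of the methoxycarbonyl member, and beside it C2 with a charge of 0.07 e at the transition state of the formyl member. For the remaining two I note C2 with a charge of 0.09 e at the transition state of the cyano member and C2 with a charge of 0.09 e at the transition state of the nitro member.

One quantity is left, and it belongs to the two ends of the reaction. Each member closes the same ring from the same diene. Only the group on C8 differs between the products. Where do the four products lie relative to their reactants? In the calculation, in rising order of the reaction energy in electronic energy between the separate, relaxed molecules of the two sides at ωB97M-V/def2-TZVP//B3LYP-D3(BJ)/def2-SVP in the gas phase: the nitro member, -49.3 kcal/mol; the methoxycarbonyl member, -48.1 kcal/mol, and the cyano member, -48.0 kcal/mol, about the same; the formyl member, -45.5 kcal/mol.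

Does the lower reaction energy go with the lower barrier here?

Among the four members, in four of the five pairs that differ in both, the lower barrier in electronic energy above the separated molecules at ωB97M-V/def2-TZVP//B3LYP-D3(BJ)/def2-SVP in the gas phase goes with the lower reaction energy between the separate, relaxed molecules of the two sides, in the other one with the higher; in one further pair the barrier differs though the reaction energy does not.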